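`CC1(C)CC[CH:8]([Se@:5](C)=[O:3])[CH2:7]C1`

Ring carbon C8 carries Se5, and Se5 carries a methyl group and the doubly bonded oxygen O3. The neighbouring ring carbon C7 carries the hydrogen H7. The reactant holds a six-membered ring, and its two methyl groups share one ring carbon, separated from C7 by a single methylene group. As drawn, the reaction is `CC1(C)CC[CH:8]([Se@:5](C)=[O:3])[CH2:7]C1>>C[Se:5][OH:3].CC1(C)CC[CH:8]=[CH:7]C1`.

What kind of step is this? As drawn, from left to right, this step is a selenoxide syn elimination.

Which bonds change? H7-O3 forms, while H7-C7 and C8-Se5 break, C7-C8 rises to a double bond, and Se5-O3 drops to a single bond.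

What should the structures alone lead one to expect? The forecaster reasoned that a cyclic transition state with no charge separation and a weak carbon-selenium bond would lighten the climb. It expected a cost from the near-eclipsed arrangement of the selenium group and H7, and from the flattening of the ring toward the alkene. The forecaster judged that the new oxygen-hydrogen bond and the pi bond would slightly outweigh what is lost, so the step should release energy.

How high is the saddle point? What follows is electronic energy at ωB97M-V/def2-TZVP on geometries from B3LYP-D3(BJ)/def2-SVP in the gas phase, with each barrier counted from the reactant at its lowest located minimum, wherever nothing else is named. For this step the calculation arrives at a barrier that comes to 30.1 kcal/mol above the reactant at its lowest located minimum, in electronic energy at ωB97M-V/def2-TZVP//B3LYP-D3(BJ)/def2-SVP in the gas phase. The blind forecast of 22.0 kcal/mol for the barrier in electronic energy above the reactant at its lowest located minimum at ωB97M-V/def2-TZVP//B3LYP-D3(BJ)/def2-SVP in the gas phase proved 8.1 kcal/mol too low.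

Does the kind of energy matter? Zero-point energy comes first, with a barrier that comes to 26.6 kcal/mol above the reactant at its lowest located minimum, in electronic energy with zero-point energy at ωB97M-V/def2-TZVP//B3LYP-D3(BJ)/def2-SVP in the gas phase. The enthalpy of activation is the enthalpy of the saddle point minus that of the reactant, with zero-point and thermal energy included. This quantity appears as a barrier that comes to 26.5 kcal/mol above the reactant at its lowest located minimum, in enthalpy at ωB97M-V/def2-TZVP//B3LYP-D3(BJ)/def2-SVP in the gas phase. Free energy comes next, as a barrier that comes to 26.7 kcal/mol above the reactant at its lowest located minimum, in free energy (harmonic, 1 atm) at ωB97M-V/def2-TZVP//B3LYP-D3(BJ)/def2-SVP in the gas phase. A separate treatment of the low modes brings a barrier that comes to 26.6 kcal/mol above the reactant at its lowest located minimum, in free energy (low modes after Grimme, 1 atm) at ωB97M-V/def2-TZVP//B3LYP-D3(BJ)/def2-SVP in the gas phase. The change of standard state gives a barrier that comes to 26.7 kcal/mol above the reactant at its lowest located minimum, in free energy (harmonic, 1 M) at ωB97M-V/def2-TZVP//B3LYP-D3(BJ)/def2-SVP in the gas phase and a barrier that comes to 26.6 kcal/mol above the reactant at its lowest located minimum, in free energy (low modes after Grimme, 1 M) at ωB97M-V/def2-TZVP//B3LYP-D3(BJ)/def2-SVP in the gas phase.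

What do other levels make of the same geometries? The barrier in electronic energy above the reactant at its lowest located minimum in the gas phase, always with the saddle point and the minima on both sides as optimised at B3LYP-D3(BJ)/def2-SVP, comes to 20.3 kcal/mol at B3LYP-D3(BJ)/def2-SVP, 24.1 kcal/mol at B3LYP-D3(BJ)/def2-TZVP, 29.6 kcal/mol at M06-2X/def2-TZVP, 26.5 kcal/mol at ωB97X-D/def2-SVP and 30.1 kcal/mol at ωB97M-V/def2-TZVP. Taking the shifts one at a time, set against B3LYP-D3(BJ)/def2-SVP, B3LYP-D3(BJ)/def2-TZVP//B3LYP-D3(BJ)/def2-SVP raises the barrier, counted from the reactant at its lowest located minimum, by 3.8 kcal/mol; both barriers are in electronic energy in the gas phase. Next, set against B3LYP-D3(BJ)/def2-SVP, M06-2X/def2-TZVP//B3LYP-D3(BJ)/def2-SVP raises the barrier, counted from the reactant at its lowest located minimum, by 9.3 kcal/mol; both barriers are in electronic energy in the gas phase. Closing the series, set against B3LYP-D3(BJ)/def2-SVP, ωB97X-D/def2-SVP//B3LYP-D3(BJ)/def2-SVP raises the barrier, counted from the reactant at its lowest located minimum, by 6.2 kcal/mol; both barriers are in electronic energy in the gas phase.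

Where does the step lead? The path shows a -4.3 kcal/mol reaction energy between the minima at the two ends of the path, in electronic energy at ωB97M-V/def2-TZVP//B3LYP-D3(BJ)/def2-SVP in the gas phase. It also carries a -8.1 kcal/mol reaction energy between the minima at the two ends of the path, in electronic energy at B3LYP-D3(BJ)/def2-SVP in the gas phase. Full separation brings a 1.8 kcal/mol reaction energy between the separate, relaxed molecules of the two sides, in electronic energy at ωB97M-V/def2-TZVP//B3LYP-D3(BJ)/def2-SVP in the gas phase. The blind forecast of -7.0 kcal/mol for the reaction energy in electronic energy between the separate, relaxed molecules of the two sides at ωB97M-V/def2-TZVP//B3LYP-D3(BJ)/def2-SVP in the gas phase proved 8.8 kcal/mol too low.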